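`O=[C:3]=[CH:9]/[CH:6]=[C:2](/C(F)(F)F)[CH:1]=[CH2:7]`

On C2 stands the trifluoromethyl group, with C6 and C1 as its neighbours in the chain. The oxygen stands on C3 at one end of the chain, and C7 is the methylene end at the other. The reaction as drawn is `O=[C:3]=[CH:9]/[CH:6]=[C:2](/C(F)(F)F)[CH:1]=[CH2:7]>>O=[C:3]1[CH2:7][CH:1]=[C:2](C(F)(F)F)[CH:6]=[CH:9]1`.

What does the reactant look like from end to end? Read from the oxygen, `[CH2:7]=[CH:1]/[C:2](=[CH:6]\[CH:9]=[C:3]=O)C(F)(F)F` runs through C3, C9, C6, C2, C1 and C7. C3 is the central carbon of a ketene, doubly bonded to the oxygen and to C9. C9 and C6 are joined by a single bond, C6 and C2 by a double bond, C2 and C1 by a single bond, and C1 and C7 by a double bond. As drawn, the double bond C6-C2 carries C9 and C1 on the same side.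

What does the product ask of these atoms? The product `O=[C:3]1[CH:9]=[CH:6][C:2](C(F)(F)F)=[CH:1][CH2:7]1` is a six-membered ring, with the oxygen still on C3 and the trifluoromethyl group still on C2. C2 stands across the ring from C3. The two ends of the chain are now bonded to each other: C3-C7 forms. No bond breaks.

What becomes of the double bonds? C3-C9 drops to a single bond. C6-C2 drops to a single bond. C1-C7 drops to a single bond. C9-C6 rises to a double bond. C2-C1 rises to a double bond. The three carbon-carbon double bonds of the chain become the two of the ring, and the carbon-oxygen double bond stands in both structures.

Does any hydrogen move? C7 bears two hydrogens in both structures, and C9, C6 and C1 bear one each in both. No hydrogen moves and no atom leaves.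

How high is the saddle point between these two structures?

Energies are electronic, at B3LYP-D3(BJ)/def2-SVP; the barrier is counted from the minimum at the reactant end of the path; each number in a solvent rests on single points at the gas-phase geometries and is set against the gas phase; 0.5 kcal/mol or less counts as about the same. In the calculation this step has a barrier of 7.0 kcal/mol in the gas phase.

Acetonitrile lowers the barrier by 0.1 kcal/mol in the conductor-like model and lowers it by 0.4 kcal/mol in SMD: both count as about the same as in the gas phase. Toluene lowers the barrier by 0.1 kcal/mol in the conductor-like model and lowers it by 0.4 kcal/mol in SMD: both count as about the same as in the gas phase. Between the two solvents in the conductor-like model the barrier differs by 0.0 kcal/mol, which counts as about the same.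

Charges are IAO charges. The labelled atoms are the carbons C1, C2, C3, C6, C7 and C9 as drawn: C3-C7 forms, C9-C6 rises to a double bond, C2-C1 rises to a double bond, C3-C9 drops to a single bond, C6-C2 drops to a single bond, and C1-C7 drops to a single bond. At the transition state the labelled atoms bear about as much charge, signs aside, as at the reactant end of the path. Take 100 steps computed alike whose labelled atoms bear about as much charge, signs aside, at the transition state: acetonitrile in the conductor-like model lowers the barrier in 48 of them, leaves it about the same in 35 and raises it in 17; this step is among the 35 with about the same barrier; in SMD acetonitrile leaves this step's barrier about the same.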